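The ring in which the bonds change holds five atoms, and the reaction as drawn shows them: `[N-:2]=[N+:7]=[O:6].C[C:5]#[C:9]c1cccc(Cl)c1>>C[c:5]1[n:2][n:7][o:6][c:9]1-c1cccc(Cl)c1`. N2, N7 and O6 belong to `[N-:2]=[N+:7]=[O:6]`; C5 and C9 belong to `C[C:5]#[C:9]c1cccc(Cl)c1`, which carries a methyl group on C5 and a chlorinated benzene ring on C9. Two bonds form, O6-C9 and N2-C5, and the five atoms make up the ring of the product, `Cc1nnoc1-c1cccc(Cl)c1`. As drawn, from left to right, this step is a 1,3-dipolar cycloaddition of nitrous oxide to an alkyne.

How high does the saddle point of this step stand? What becomes of that height when another kind of energy is quoted, and from which starting point is it counted? Where does the step end?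

The level is ωB97M-V/def2-TZVP//B3LYP-D3(BJ)/def2-SVP in the gas phase, the energies are given in electronic energy and a barrier is counted from the separated molecules, unless something else is named. The step then faces a 30.2 kcal/mol barrier in electronic energy above the separated molecules at ωB97M-V/def2-TZVP//B3LYP-D3(BJ)/def2-SVP in the gas phase. Zero-point energy is the first term to add, and the calculation arrives at a 30.8 kcal/mol barrier in electronic energy with zero-point energy above the separated molecules at ωB97M-V/def2-TZVP//B3LYP-D3(BJ)/def2-SVP in the gas phase. The barrier, counted from the separated molecules, moves by 0.6 kcal/mol when electronic energy with zero-point energy takes the place of electronic energy at B3LYP-D3(BJ)/def2-SVP in the gas phase: the two values count as about the same. Enthalpy is the next kind, with a 30.1 kcal/mol barrier in enthalpy above the separated molecules at ωB97M-V/def2-TZVP//B3LYP-D3(BJ)/def2-SVP in the gas phase. The barrier, counted from the separated molecules, moves by 0.1 kcal/mol when enthalpy takes the place of electronic energy at B3LYP-D3(BJ)/def2-SVP in the gas phase: the two values count as about the same.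

The free energy of activation is the difference in free energy between the saddle point and the starting point of the count. For this step the computed value is a 42.1 kcal/mol barrier in free energy (harmonic, 1 atm) above the separated molecules at ωB97M-V/def2-TZVP//B3LYP-D3(BJ)/def2-SVP in the gas phase. The barrier, counted from the separated molecules, rises by 11.9 kcal/mol when free energy (harmonic, 1 atm) takes the place of electronic energy at B3LYP-D3(BJ)/def2-SVP in the gas phase. The treatment of the low modes comes next, and it gives a 42.2 kcal/mol barrier in free energy (low modes after Grimme, 1 atm) above the separated molecules at ωB97M-V/def2-TZVP//B3LYP-D3(BJ)/def2-SVP in the gas phase. A change of standard state then leads to a 40.2 kcal/mol barrier in free energy (harmonic, 1 M) above the separated molecules at ωB97M-V/def2-TZVP//B3LYP-D3(BJ)/def2-SVP in the gas phase and, with the low modes treated as before, to a 40.3 kcal/mol barrier in free energy (low modes after Grimme, 1 M) above the separated molecules at ωB97M-V/def2-TZVP//B3LYP-D3(BJ)/def2-SVP in the gas phase.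

Every number so far takes the separated molecules as its zero. The two partners also form a complex, and this complex offers a second starting point. From there the saddle point stands at a 33.0 kcal/mol barrier in electronic energy above the complex of the two partners at ωB97M-V/def2-TZVP//B3LYP-D3(BJ)/def2-SVP in the gas phase. The free-energy count from the same complex comes to a 36.3 kcal/mol barrier in free energy (harmonic, 1 atm) above the complex of the two partners at ωB97M-V/def2-TZVP//B3LYP-D3(BJ)/def2-SVP in the gas phase. The distance between the two zeros has a value of its own. Counted from the complex of the two partners the barrier in electronic energy at B3LYP-D3(BJ)/def2-SVP in the gas phase is 4.2 kcal/mol higher than counted from the separated molecules. Keep basis-set superposition in mind: with a double-zeta basis, partners that sit close use each other's basis functions, so the complex and the saddle point both come out a few kcal/mol too low relative to the separated molecules.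

Now the far end of the path. The step closes with a -39.4 kcal/mol reaction energy in electronic energy between the minima at the two ends of the path at B3LYP-D3(BJ)/def2-SVP in the gas phase. The calculation also finds a -41.6 kcal/mol reaction energy in electronic energy between the minima at the two ends of the path at ωB97M-V/def2-TZVP//B3LYP-D3(BJ)/def2-SVP in the gas phase.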